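What does exchanging the 3-furyl group for the 2-methoxyphenyl group do to the ring closure of a cation that carries two vinyl groups?

In both reactants, `[CH2:5]=[CH:6][C+]([CH:8]=[CH2:2])c1ccoc1` and `[CH2:5]=[CH:6][C+]([CH:8]=[CH2:2])c1ccccc1OC`, a central carbon bears the formal positive charge, the varied group and two vinyl groups. One vinyl group runs through C6 to C5, the other through C8 to C2. For the 3-furyl member the reaction is `c1cc([C+]([CH:6]=[CH2:5])[CH:8]=[CH2:2])co1>>c1cc(C2=[CH:8][CH2:2][CH2:5][CH+:6]2)co1`. C5-C2 forms, and C5-C6 and C8-C2 each drop to a single bond. The product is drawn with a five-membered ring. The central carbon is bonded to C6 and C8, and the varied group sits on it: next to the atoms whose bonds change, and on neither atom of the new bond. In the 2-methoxyphenyl member the methoxy group stands on the ring carbon beside the point of attachment. The 3-furyl member is attached through a ring carbon that is not bonded to the ring oxygen. Three questions are open. How high is each barrier? What does each transition state look like? Where does each step end?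

What follows is electronic energy at ωB97M-V/def2-TZVP on geometries from B3LYP-D3(BJ)/def2-SVP in the gas phase wherever nothing else is named, with each barrier counted from the reactant at its lowest located minimum. On the exchange of the group, from the 3-furyl member to the 2-methoxyphenyl member the barrier in electronic energy above the reactant at its lowest located minimum at ωB97M-V/def2-TZVP//B3LYP-D3(BJ)/def2-SVP in the gas phase goes down by 2.5 kcal/mol, from 14.3 kcal/mol to 11.8 kcal/mol.

Now to the transition state of each member. Bond orders are Wiberg bond orders in the IAO basis, at B3LYP-D3(BJ)/def2-SVP. The new bond is C5-C2, the one that joins the ends of the two vinyl groups. How far has it come in each member? The share of its change in bond order that C5-C2 has made at the transition state of the 3-furyl member, 41%, and that at the transition state of the 2-methoxyphenyl member, 41%, are about the same. On the position along the path, the transition state is central in both members.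

Each member ends as a closed ring with a double bond at C8 and the formal charge on C6. What energy separates the two sides? The reaction energy in electronic energy between the separate, relaxed molecules of the two sides at ωB97M-V/def2-TZVP//B3LYP-D3(BJ)/def2-SVP in the gas phase for the 3-furyl member, -10.6 kcal/mol, is higher than that for the 2-methoxyphenyl member, -13.4 kcal/mol. Finally, for the energies of the geometry calculation itself, the barrier in electronic energy above the reactant at its lowest located minimum at B3LYP-D3(BJ)/def2-SVP in the gas phase for the 3-furyl member, 16.1 kcal/mol, is higher than that for the 2-methoxyphenyl member, 14.2 kcal/mol.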